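Here is the drawing: `Cc1[nH:7][c:1](c(c1Cl)Cl)[C:5]([N:3]([c:4]1sc2cc(ccc2n1)C(O)=O)[CH2:6]C)=[O:2]`

Start at the carboxylic acid on the benzene ring of the benzothiazole and walk across the fused rings to C4, the carbon between sulfur and the ring nitrogen. C4 is bonded to N3, which also carries an ethyl group through C6. The third partner of N3 is C5, the carbonyl carbon, which holds O2 and reaches C1 of a pyrrole bearing chlorines and a methyl group, with N7 as its ring nitrogen. The moving part is C5-N3, in the middle of all this. The motion is a turn around the carbon-nitrogen bond in an N-aryl amide. The whole job is that one swing, with every bond kept in place. The origin of both geometries and energies is a neural network potential, OrbMol v2.

The forecaster began at N3, where the electron-poor benzothiazole drew on the nitrogen lone pair in an amidine-like way and competed with donation into the carbonyl, while the pyrrole also fed C5 and left the carbonyl less hungry for that lone pair. Both effects, the forecaster reasoned, weakened the double-bond character of C5-N3, which put the barrier well below that of a simple dialkyl amide and made the axis long for an amide at the outset. The forecaster also saw the ethyl group, the benzothiazole and the pyrrole pressing on one another, a strain that destabilised the outset form and partly offset any loss of conjugation. With C4 on the oxygen side at the outset, the forecaster noted, the ring could sit almost coplanar with the amide and enjoy a contact between sulfur and oxygen, and rotation gave up that contact along with the remaining amide resonance. At the top, though, the forecaster pictured the freed lone pair conjugating fully with the benzothiazole, which stabilised that point. A hydrogen bond from the hydrogen on N7 to the ring nitrogen at the finish seemed to the forecaster to matter little for the barrier. The forecaster settled on a moderate barrier and an axis stretched almost to a single bond at the top, held back a little by its unsaturated partners.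

Now the calculation. At the outset C4 stands on the side of O2, and at the finish C6 does. At the outset the torsion O2-C5-N3-C6 is about 155°, at the top 87°, at the finish about 20°. At the outset the torsion angle O2-C5-N3-C4 is about -15°, at the top -83°, at the finish about -145°. C5-N3 goes from 1.38 Å through 1.43 Å at the top to 1.39 Å. On the axis at the transition state the forecaster offered 1.45 Å, which is 0.02 Å too long. C5-O2 runs from 1.22 Å through 1.21 Å at the top to 1.22 Å. At the top the angle sum at N3 comes to about 360°; it is 359° at the outset and 358° at the finish. A turn about C5-C1 comes with the motion. The tilt about C5-C1, counted from flat, is about 30° at the outset, about 0° at the top and about 20° at the finish. The potential was trained to match ωB97M-V with def2-TZVPD.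

Energies next, all taken along this same path. The measure is gas-phase electronic energy, from the first minimum, unless said otherwise. The path takes a climb of 6.7 kcal/mol in electronic energy to the saddle point and a free energy barrier of 6.0 kcal/mol at 298 K (Grimme's treatment of low modes). The path began from one initial conformer. The guess for the barrier in electronic energy, 12.0 kcal/mol, turned out 5.3 kcal/mol too high. The end lies at 0.0 kcal/mol in electronic energy against the start, which counts as level. The free energy of the step at 298 K comes to -0.3 kcal/mol. Only one of the two paths over the top was computed.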